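Let us begin with what the forecaster could see, and what it could not. It had the drawn structures and the list of bonds that change, and it had no number from the calculation. We put the same drawing on the board: `CCNCCC[N@H+:4]([C@H]1C=C[C@@H](N)CCC1)[C@:6](Oc1ccccc1)(OC(C)(C)C)[O-:3].[O:2]=[c:9]1[nH:11]cccc1>>[C@@H]1([N:4]([C@@:6](Oc2ccccc2)([OH:3])OC(C)(C)C)CCCNCC)CCC[C@H](N)C=C1.[OH:2][c:9]1cccc[n:11]1`. The step is a proton relay through 2-pyridone which converts a zwitterionic tetrahedral adduct into the neutral form.

Let us read the left side together. In the substrate N4 carries H4 and a positive formal charge, and C6 carries O3 with a negative formal charge. C6 also bears a phenoxy group and a tert-butoxy group, and neither is touched. In the pyridone N11 carries H11, and C9 carries O2 as a carbonyl oxygen. On the right side O3 bears the former H11 and O2 bears the former H4. Two bonds form, O3-H11 and H4-O2, and two break, N4-H4 and N11-H11.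

What would somebody say with only this drawing? The forecaster reasoned that a charge-separated adduct would be very poorly stabilised in the gas phase. Neutralising the two charges should release a great deal of energy. The forecaster concluded that the transition state should lie close to the reactants. The forecaster assumed that short contacts between the partners would call for little movement of the heavy atoms. The forecaster judged that aligning the partners would be the main cost. It also expected the free energy corrections to shrink the barrier further.

The forecaster argued that the strongly basic O3 would pull H11 first. It pictured H11 largely moved onto O3 at the saddle. It pictured H4 mainly on N4 there, tied to O2 by a strong contact. It guessed a figure for the barrier and for each of these two lengths.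

Now the calculation. OrbMol v2 (a neural network potential) gave energies and geometries. The zero is the minimum at the start of the path, in gas-phase free energy (1 atm, 298 K, low modes after Grimme); at the start of the path the molecules form one complex. For the step as a whole the calculation yields a reaction energy of 4.9 kcal/mol, from the first minimum to the last, with the products still together as one complex. At this level and from this zero the step is uphill, so the guess of a large release of energy did not hold. The reactants face a 5.8 kcal/mol barrier. The blind forecast of 4.0 kcal/mol for the barrier came out 1.8 kcal/mol too low. Only one starting arrangement and conformer of the partners was followed.

Next we look at the saddle point itself. Wiberg bond orders come from GFN2-xTB. Around the two nitrogens we read an N4-H4 bond order of 0.48 at the saddle and an N11-H11 bond order of 0.15. Around O3 and O2 we read an O3-H11 bond order of 0.70 and an H4-O2 bond order of 0.39. For the bonds to the two carbons we have a C6-O3 bond order of 1.05 and an O2-C9 bond order of 1.28.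

Now the lengths, bond by bond. On the nitrogen side we begin with an N4-H4 length of 1.03 Å at the reactant end of the path and N11-H11 at 1.05 Å at the path's reactant end. N4-H4 at the saddle point, 1.25 Å, is shorter than N11-H11, 1.59 Å.

We turn to O3, which bears the former H11 on the right side of the drawing. Here we read O3-H11 at 0.99 Å at the path's end and O3-H11 at 1.03 Å in the transition structure. The forecast of 1.15 Å for O3-H11 turned out 0.12 Å too long.

Then come O2 and H4, and the board gets its last two entries. We write down H4-O2 at 1.00 Å at the path's product end and H4-O2 at 1.27 Å at the saddle point. On this second length, the forecast of 1.50 Å for H4-O2 was 0.23 Å too long. The forecaster expected a saddle close to the reactants, but the bond orders and lengths put it further along the path. The potential was trained to match ωB97M-V/def2-TZVPD. A correction fitted to DFT on similar steps lowered the energy of the saddle point by three tenths of a kcal/mol.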